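The question: how high is the barrier of the step drawn below, and what does each quoted value of it count? The reaction as drawn is `Nc1nc[n:1]cc1Cc1csc(c1C)CCO.[Br:8][CH2:5]c1ccc(F)cc1>>C(c1scc(Cc2c[n+:1](cnc2N)[CH2:5]c2ccc(cc2)F)c1C)CO.[Br-:8]`. The substrate carries a six-membered ring with two nitrogens, joined by a methylene link to a five-membered ring with sulfur, which bears a methyl and a hydroxyethyl group. N1 is one of those two nitrogens. Both ring neighbours of N1 are carbons that carry hydrogen, and the amino group stands on the ring carbon next to the other nitrogen. In the fluorobenzyl bromide, C5 is a methylene carbon that bears Br8 and a benzene ring with fluorine in the para position. On the right, N1 bears a formal positive charge and is bonded to C5, and Br8 stands alone as bromide. N1-C5 forms and C5-Br8 breaks in the same step. The step is an SN2 attack on an alkyl halide by a pyridine-type nitrogen. How high is the saddle point, and what becomes of that number when the kind of energy or the zero changes? Counting starts at the separated molecules, in gas-phase electronic energy, unless noted. The source of both geometries and energies is a neural network potential, OrbMol v2. The calculation gives the step a barrier of 22.2 kcal/mol above the separate molecules, in electronic energy. What does the next kind of energy on offer do to this? The treatment of low modes after Grimme gives each vibration an entropy between that of a harmonic oscillator and that of a free rotor, closer to the rotor the softer the vibration, and it keeps zero-point energy and enthalpy harmonic. With this treatment this step carries a barrier of 36.9 kcal/mol above the separate molecules, in free energy (298 K and 1 atm, Grimme's treatment of low modes). Free energy instead of electronic energy raises the barrier measured from the isolated molecules by 14.7 kcal/mol. From where is the barrier counted? Two partners offer two zeros: the molecules apart, and the two molecules lying in contact. From the partners' complex the electronic barrier is 7.5 kcal/mol higher than from the separated molecules. The saddle point then stands at a barrier of 29.7 kcal/mol above the partners' complex, in electronic energy. Its companion for the other kind of energy is a barrier of 30.9 kcal/mol above the complex of both partners, in free energy. The path started from one starting conformer. The potential aims to copy ωB97M-V with def2-TZVPD.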